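How high is the barrier for this ring to leave its chair? We turn to the drawing. `Cc1ncnc(C)c1C(=O)N1CC[C:5](C)([N:8]2[CH2:1][CH2:6][N:4]([C@H:3]3CCc4cc(Br)ccc43)[C@@H:9]([CH3:7])[CH2:2]2)CC1` We read the moving part straight off it: the ring N8-C1-C6-N4-C9-C2, a piperazine in which N4 carries the bromoindane carbon C3, C9 carries the methyl C7, and N8 carries C5, the quaternary carbon of a piperidine. No bond forms or breaks: this is a piperazine ring leaving its chair. C3 on N4 is axial, C7 on C9 is axial and C5 on N8 is equatorial in the starting chair. At the far end, the piperidine nitrogen carries the carbonyl of a dimethylpyrimidine amide, and we leave that end to one side for now. A neural network potential named OrbMol v2 supplied both energies and geometries.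

The forecaster saw only the drawing and the motion, and began from a saturated ring of this kind, which had to leave its chair through a half-chair-like region of eclipsed torsions, with the twist-boat lying roughly halfway up that climb. The ring nitrogens were taken to soften that cost a little, because their lone pairs replaced axial hydrogens and carbon–nitrogen torsions eclipsed more readily. The forecaster then judged this chair unrelaxed: C3 pressed on the axial hydrogens at C1 and C2, while C7 paid only a small penalty, its partner on one side being merely the lone pair of N8. Twisting was expected to splay these axial groups outward and ease that pressure, which pulled both estimates down from the values for the parent ring. C5 was to become pseudo-equatorial in the twist-boat, though its methyl and piperidine arms might rub against ring hydrogens and give back a little of the gain. The distant pyrimidine amide was counted a spectator.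

Now we turn to the calculation and write its results on the board beside that forecast. The ring begins as a chair and finishes as a twist-boat. Energies are gas-phase electronic energy, measured from the first minimum. Leaving the chair, the ring meets a barrier of 11.0 kcal/mol. The path began from a single initial conformer. The guess for the barrier, 8.5 kcal/mol, lay 2.5 kcal/mol too low. The end lies 4.1 kcal/mol above the start. On the end minus the start the forecaster gave 4.0 kcal/mol, which is 0.1 kcal/mol too low. The twist-boat sits behind a barrier of 6.9 kcal/mol for the way back. We follow the ring itself along the path, point by point. The ring's puckering amplitude goes from 0.57 Å in the chair to 0.54 Å at the top of the barrier and to 0.74 Å in the twist-boat. The angle sum at N4 goes from about 340° in the chair to 338° at the top of the barrier and to about 335° in the twist-boat. The potential was trained to match ωB97M-V with def2-TZVPD. Whether this chair is the lower of the two was not computed. This is the first leg of a ring inversion; the way on to the other chair was not computed.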